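Look at which groups sit on the reacting atoms in this reaction: `CC(C)(C)[C@@H:9](C)[C:6](=O)[CH:5]=[N+:7]=[N-:4]>>CC(C)(C)[C@@H:9](C)[CH:5]=[C:6]=O.[N:7]#[N:4]`. The step drawn here, read from left to right, is a Wolff rearrangement. What do you find on the left? You have one molecule, a diazo ketone. C9 carries a hydrogen, a methyl group and a tert-butyl group, and it is a stereocentre. Its fourth bond runs to C6, the carbonyl carbon. C6 is also bonded to C5, which bears one hydrogen and the diazo group: N7 carries the positive formal charge, N4 the negative one. Which bonds form or break? There are three of them: C9-C6 breaks, C9-C5 forms, and C5-N7 breaks. What do you get on the right? You get two molecules. One is dinitrogen, with a triple bond between N7 and N4. The other is a ketene: C6-C5 rises to a double bond, C5 now bears C9 and its hydrogen, and C6 has only C5 and the oxygen as neighbours. Geometries from B3LYP-D3(BJ)/def2-SVP; on them electronic energies in the gas phase, barriers from the reactant at its lowest located minimum. 37.1 kcal/mol at M06-2X/def2-TZVP, 33.0 kcal/mol at ωB97M-V/def2-TZVP: this step's barrier moves by -4.1 kcal/mol between the two. The 107 steps of its class computed alike show -4.0 kcal/mol in the median for that change, eight of ten between -4.3 kcal/mol and -3.7 kcal/mol: this step lies inside that span. Take the barrier at M06-2X/def2-TZVP of a next step computed alike and add the median of its class; the barrier at ωB97M-V/def2-TZVP should lie within 0.3 kcal/mol of that: of the steps counted, eight of ten or more bear that out. This step's own two misses: 4.1 kcal/mol with nothing added, 0.1 kcal/mol with the median added (33.1 kcal/mol against 33.0 kcal/mol); the second is within the allowance. This step is itself among the 107 steps counted.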